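The forecaster could see the two structures, the bonds that change, the level and the medium of the calculation. It could see no number from that calculation. The reaction as drawn is `C=C[N:4]=[N+:1]=[N-:2].CCO[C:8](C)=[CH2:7]>>C=C[N:4]1[N:1]=[N:2][CH2:7][C@:8]1(C)OCC`. As drawn, from left to right, this step is a 1,3-dipolar cycloaddition of an azide to an alkene. Here partner A is `C=C[N:4]=[N+:1]=[N-:2]`, which bears N1, N2 and N4, and partner B is `[CH2:7]=[C:8](C)OCC`, which bears C7 and C8.

What can be read off the drawing? N1 stands between N4 and N2 in the azide chain, and N4 bears the vinyl group. C7 is the methylene end of the double bond, and C8 bears a methyl group and an ethoxy group. Two bonds form, N4-C8 and N2-C7, and they close a ring of five atoms in the product. In the drawing, C8-C7 drops to a single bond, and so does N4-N1.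

What should the structures alone lead one to anticipate? The forecaster reasoned that the ethoxy group on C8 would raise the highest occupied orbital of the alkene and concentrate electron density on C7. It reasoned that the main interaction would run from that orbital into the lowest unoccupied orbital of the azide, whose larger lobe was thought to sit on N2. N2-C7 should therefore be the shorter forming bond at the transition state, and N4-C8 should be the longer one. The forecaster judged that N4-C8 would be held back by the orbital mismatch. It reasoned too that N4 would partly lose the conjugation of its vinyl group. The forecaster thought the ethoxy group would lower the barrier somewhat, while the vinyl group would slightly stabilise the azide. The forecaster guessed one value for the barrier and one length for each forming bond. It expected a reactant-like geometry with both bonds still long. It reasoned that forming the ring would release a limited amount of energy, so the transition state should be early.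

How high is the climb? The setting, unless another is named: electronic energy, ωB97M-V/def2-TZVP//B3LYP-D3(BJ)/def2-SVP, the gas phase, with a barrier measured from the separated molecules. The calculation gives a 13.8 kcal/mol barrier at B3LYP-D3(BJ)/def2-SVP in the gas phase, in electronic energy, above the separated molecules. Beside it stands a 21.8 kcal/mol barrier at ωB97M-V/def2-TZVP//B3LYP-D3(BJ)/def2-SVP in the gas phase, in electronic energy, above the separated molecules. The blind forecast of 18.0 kcal/mol for the barrier in electronic energy above the separated molecules at ωB97M-V/def2-TZVP//B3LYP-D3(BJ)/def2-SVP in the gas phase lies 3.8 kcal/mol under the calculated value.

What does the climb pay for? Partner A demands 25.1 kcal/mol of electronic energy to distort partner A into its transition-state shape at B3LYP-D3(BJ)/def2-SVP in the gas phase. Partner B demands 9.5 kcal/mol of electronic energy to distort partner B into its transition-state shape at B3LYP-D3(BJ)/def2-SVP in the gas phase. The contact between them returns an electronic interaction energy of -20.8 kcal/mol between the two distorted partners at the transition state at B3LYP-D3(BJ)/def2-SVP in the gas phase. The complete step comes to a -31.0 kcal/mol reaction energy at ωB97M-V/def2-TZVP//B3LYP-D3(BJ)/def2-SVP in the gas phase, in electronic energy, between the separate, relaxed molecules of the two sides.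

What does the structure at the top of the climb look like? It has a single imaginary frequency of 336i cm-1. The optimised geometry there has N4-C8 at 2.30 Å at the transition state. The forecast of 2.50 Å for N4-C8 is 0.20 Å longer than the calculated value. The remaining forming bond comes out with N2-C7 at 2.05 Å. The forecast of 2.10 Å for N2-C7 is 0.05 Å longer than the calculated value and counts as a hit. The path ends on N4-C8 at 1.47 Å at the product end of the path and N2-C7 at 1.47 Å. In the motion across the saddle point, N4-C8 makes up 29% of the stretching of the two forming bonds in the imaginary mode, and N2-C7 makes up 71% of the stretching of the two forming bonds in the imaginary mode.

How far have the bonds come at the transition state? Bond orders are Wiberg bond orders in the IAO basis and charges are IAO charges, at B3LYP-D3(BJ)/def2-SVP. The forming bonds show N4-C8 with a bond order of 0.22 at the transition state and N2-C7 with a bond order of 0.44. The bonds inside the partners carry N4-N1 with a bond order of 1.36, C8-C7 with a bond order of 1.42 and N1-N2 with a bond order of 2.03. N4-C8 has covered 23% of the way to its product bond order, and N2-C7 has covered 43% of the way to its product bond order. The two forming bonds have made 33% of their change in bond order on average. The blind forecast that the transition state would be early holds: this is an early transition state.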